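`N#CC[C:3](=[O:6])/[CH:2]=[CH:4]\[O:1][SiH3:7]`

On the left, a silyl group sits on O1, and O1 sits on C4, which has a carbon-carbon double bond to C2. C2 is joined to C3, a ketone carbon that carries O6 and a cyanomethyl group. The step as drawn is `N#CC[C:3](=[O:6])/[CH:2]=[CH:4]\[O:1][SiH3:7]>>N#CC/[C:3]([O:6][SiH3:7])=[CH:2]/[CH:4]=[O:1]`. As drawn, from left to right, this step is a 1,5-shift of a silyl group between the two oxygens of a silyl enol ether of a 1,3-dicarbonyl compound. O6-Si7 forms and O1-Si7 breaks. C3-C2 and C4-O1 each rise to a double bond, and O6-C3 and C2-C4 each drop to a single bond.

From these structures the forecaster pictured silicon bound to both oxygens at once in the saddle point. The forecaster reasoned that the strong silicon-oxygen bond being lost should be replaced in the same motion by an equally strong one. It expected the double bonds to shift simply along the already conjugated chain. The forecaster guessed a barrier in the range usual for silyl transfers between oxygens. For the overall energy, the forecaster argued that a ketone carbonyl should be worth more than an aldehyde carbonyl. It expected the conjugated, more substituted enol ether of the product to offset that to a large degree. It thought the cyanomethyl group should also work against an enol ether oxygen on C3. It concluded that the loss of the ketone should leave the step uphill.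

For the numbers, energies are given in electronic energy at ωB97M-V/def2-TZVP//B3LYP-D3(BJ)/def2-SVP in the gas phase, unless something else is named, and a barrier is counted from the reactant at its lowest located minimum. The calculation gives a 6.6 kcal/mol barrier in electronic energy above the reactant at its lowest located minimum at ωB97M-V/def2-TZVP//B3LYP-D3(BJ)/def2-SVP in the gas phase. The blind forecast of 20.0 kcal/mol for the barrier in electronic energy above the reactant at its lowest located minimum at ωB97M-V/def2-TZVP//B3LYP-D3(BJ)/def2-SVP in the gas phase lies 13.4 kcal/mol over the calculated value.

The bench chemist's next question is what kind of energy that barrier is. With zero-point energy, the step shows a 6.6 kcal/mol barrier in electronic energy with zero-point energy above the reactant at its lowest located minimum at ωB97M-V/def2-TZVP//B3LYP-D3(BJ)/def2-SVP in the gas phase. Enthalpy brings a 6.0 kcal/mol barrier in enthalpy above the reactant at its lowest located minimum at ωB97M-V/def2-TZVP//B3LYP-D3(BJ)/def2-SVP in the gas phase. Harmonic free energy brings an 8.0 kcal/mol barrier in free energy (harmonic, 1 atm) above the reactant at its lowest located minimum at ωB97M-V/def2-TZVP//B3LYP-D3(BJ)/def2-SVP in the gas phase. Going from electronic energy to free energy (harmonic, 1 atm) at B3LYP-D3(BJ)/def2-SVP in the gas phase raises the barrier, counted from the reactant at its lowest located minimum, by 1.4 kcal/mol. The other standard state gives an 8.0 kcal/mol barrier in free energy (harmonic, 1 M) above the reactant at its lowest located minimum at ωB97M-V/def2-TZVP//B3LYP-D3(BJ)/def2-SVP in the gas phase.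

The treatment of low modes after Grimme gives each vibration an entropy between that of a harmonic oscillator and that of a free rotor, closer to the rotor the softer the vibration, while zero-point energy and enthalpy stay harmonic. That treatment gives a 7.4 kcal/mol barrier in free energy (low modes after Grimme, 1 atm) above the reactant at its lowest located minimum at ωB97M-V/def2-TZVP//B3LYP-D3(BJ)/def2-SVP in the gas phase. On the other standard state it comes to a 7.4 kcal/mol barrier in free energy (low modes after Grimme, 1 M) above the reactant at its lowest located minimum at ωB97M-V/def2-TZVP//B3LYP-D3(BJ)/def2-SVP in the gas phase.

The method can be swapped as well. On the geometries optimised at B3LYP-D3(BJ)/def2-SVP, the saddle point's and those of the minima on both sides, the barrier in electronic energy above the reactant at its lowest located minimum in the gas phase comes to 6.9 kcal/mol at B3LYP-D3(BJ)/def2-SVP, 6.0 kcal/mol at B3LYP-D3(BJ)/6-31G(d), 7.1 kcal/mol at ωB97X-D/def2-SVP, 7.7 kcal/mol at ωB97X-D/def2-TZVP and 6.6 kcal/mol at ωB97M-V/def2-TZVP. Taken singly, set against B3LYP-D3(BJ)/def2-SVP, B3LYP-D3(BJ)/6-31G(d)//B3LYP-D3(BJ)/def2-SVP moves the barrier, counted from the reactant at its lowest located minimum, by 0.9 kcal/mol, which counts as about the same, both in electronic energy in the gas phase. In the same way, set against B3LYP-D3(BJ)/def2-SVP, ωB97X-D/def2-SVP//B3LYP-D3(BJ)/def2-SVP moves the barrier, counted from the reactant at its lowest located minimum, by 0.2 kcal/mol, which counts as about the same, both in electronic energy in the gas phase. The last of the three: set against B3LYP-D3(BJ)/def2-SVP, ωB97X-D/def2-TZVP//B3LYP-D3(BJ)/def2-SVP moves the barrier, counted from the reactant at its lowest located minimum, by 0.8 kcal/mol, which counts as about the same, both in electronic energy in the gas phase.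

Solvent models come last. Going from the gas phase to a conductor-like polarizable continuum model of toluene at B3LYP-D3(BJ)/def2-SVP, in electronic energy, moves the barrier, counted from the reactant at its lowest located minimum, by 0.7 kcal/mol, which counts as about the same, and going from the gas phase to the SMD (solvation model based on density) continuum model of toluene at B3LYP-D3(BJ)/def2-SVP, in electronic energy, moves the barrier, counted from the reactant at its lowest located minimum, by 0.6 kcal/mol, which counts as about the same. Going from the gas phase to a conductor-like polarizable continuum model of acetonitrile at B3LYP-D3(BJ)/def2-SVP, in electronic energy, lowers the barrier, counted from the reactant at its lowest located minimum, by 1.4 kcal/mol, and going from the gas phase to the SMD (solvation model based on density) continuum model of acetonitrile at B3LYP-D3(BJ)/def2-SVP, in electronic energy, lowers the barrier, counted from the reactant at its lowest located minimum, by 1.7 kcal/mol.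

That leaves where the step ends up. The path ends with a reaction energy in electronic energy between the minima at the two ends of the path at ωB97M-V/def2-TZVP//B3LYP-D3(BJ)/def2-SVP in the gas phase that comes to 1.1 kcal/mol. The geometry method has a reaction energy in electronic energy between the minima at the two ends of the path at B3LYP-D3(BJ)/def2-SVP in the gas phase that comes to 1.3 kcal/mol. Beside these stands a reaction energy in electronic energy between the separate, relaxed molecules of the two sides at ωB97M-V/def2-TZVP//B3LYP-D3(BJ)/def2-SVP in the gas phase that comes to 1.1 kcal/mol. The blind forecast of 2.0 kcal/mol for the reaction energy in electronic energy between the separate, relaxed molecules of the two sides at ωB97M-V/def2-TZVP//B3LYP-D3(BJ)/def2-SVP in the gas phase lies 0.9 kcal/mol over the calculated value and counts as a hit.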